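Question: in `C[C:4](C)=[N+:9]([O-:1])[CH:7](C)C>>C[C:4](C)([N:9]=[O:1])[CH:7](C)C`, is it the nitrogen atom of the nitrone group whose charge changes most toward negative on the way to the transition state?

Answer. The reactant `C[C:4](C)=[N+:9]([O-:1])[CH:7](C)C` is a nitrone: an isopropylidene carbon doubly bonded to a positively charged nitrogen that bears an oxide oxygen and an isopropyl group. The product `C[C:4](C)([N:9]=[O:1])[CH:7](C)C` is a nitroso compound with its nitrogen on a quaternary carbon. As drawn, C4-C7 forms and C7-N9 breaks.

Atom by atom, the IAO charge, at B3LYP-D3(BJ)/def2-SVP, in e at the reactant end of the path, then at the transition state, then at the product end: O1 -0.54, -0.47, -0.24; N9 0.25, 0.02, 0.07; C7 0.00, 0.00, -0.08; C4 0.06, 0.16, 0.11.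

N9 is the nitrogen drawn with the positive formal charge, placed between the oxide oxygen, the isopropylidene carbon and the isopropyl carbon; in the calculation, the largest shift toward negative charge among the labelled atoms on the way to the transition state is N9's: 0.23 e. C4 is the isopropylidene carbon, which holds two methyl groups and the double bond to nitrogen, and on the way to the transition state C4 has become more positive by 0.10 e: the largest such shift among the labelled atoms. About half of the shift in charge on the labelled atoms is done by the transition state.

The Wiberg bond orders (IAO basis, at B3LYP-D3(BJ)/def2-SVP) of the bonds that change, again at the reactant end of the path, the transition state and the product end: C4-C7 0.00, 0.30, 0.94; C7-N9 0.90, 0.31, 0.01; N9-O1 1.26, 1.44, 1.93; C4-N9 1.53, 1.35, 0.94.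

C7 is the methine carbon of the isopropyl group, attached to nitrogen in the reactant and to the neighbouring carbon in the product; among the bonds that form or break the one furthest along at the transition state is C7-N9, which breaks, at 67% of its change in bond order; the one least far along is C4-C7, which forms, at 32%. Added up over the changing bonds that end at one atom, the Wiberg orders at the reactant end of the path, at the transition state and at the product end come to: N9 (C7-N9, N9-O1 and C4-N9): 3.69, 3.10, 2.88, at the transition state neither lowest nor highest by as much as 0.10; C4 (C4-C7 and C4-N9): 1.53, 1.65, 1.88, at the transition state neither lowest nor highest by as much as 0.10.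

For this migration of the isopropyl group from nitrogen to carbon the calculation finds a barrier of 54.5 kcal/mol in electronic energy above the minimum at the reactant end of the path at ωB97M-V/def2-TZVP//B3LYP-D3(BJ)/def2-SVP in the gas phase.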